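`[H]/N=[C:8](\C=C)[N+:3]#[C-:9]`

The bonds to be made and broken in this step are read off the labelled atoms C8, N3 and C9 of `[H]/N=[C:8](\C=C)[N+:3]#[C-:9]>>[H]/N=[C:8](\C=C)[C:9]#[N:3]`. A carbon-carbon bond forms and a carbon-nitrogen bond breaks: this pattern the step shares with the other members of its class, steps that start from one molecule, all from a public data set, all recomputed at one level. The sorting looks at the changing bonds and at which of them share an atom, at nothing beyond in the molecule; the members hold up to 10 non-hydrogen atoms.

One molecule stands on each side of the arrow, and each has six non-hydrogen atoms. In the reactant, C8 carries three groups: an imine nitrogen joined to it by a double bond and bearing one hydrogen, a vinyl group of two carbons, and an isocyano group bound through N3. Within the isocyano group, N3 bears a formal positive charge, the terminal carbon C9 bears a formal negative charge, and a triple bond joins the two. C8 is bonded to N3 in this structure, and C9 stands two bonds away from C8. The new bond C8-C9 forms, and C8-N3 breaks. At the saddle point the reacting atoms C8, N3 and C9 form a ring of three atoms. The formal charges of the reactant are gone from N3 and C9 in the product, where C9 is bonded to C8 and carries N3 as the terminal atom of a cyano group.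

B3LYP-D3(BJ)/def2-SVP, gas phase, for energies, geometries and harmonic frequencies alike; in this class one molecule passes through the saddle point, and both barriers count from the minimum at the reactant end of the path. Vibrations keep half a quantum each even at absolute zero: the zero-point energy; its change on the way to the saddle point goes into the barrier. This step's barrier: 41.4 kcal/mol in electronic energy, 39.5 kcal/mol with zero-point energy; the correction is -1.9 kcal/mol. Counted over 135 of the class's steps, the correction has a median of -1.7 kcal/mol; the middle four fifths reach from -2.8 kcal/mol to -1.0 kcal/mol; the step told here lies inside that range. With 1.7 kcal/mol taken off, the electronic barrier met the barrier with zero-point energy within 1.1 kcal/mol in at least four of five counted steps; the same serves for a further step of the class. The rule's answer for this step is 39.7 kcal/mol, the calculated barrier 39.5 kcal/mol; they part by 0.2 kcal/mol: inside the margin.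

How often such an estimate holds was counted on some computed cases of the class; for further cases it may hold less often.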